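Where between reactant and product does the saddle point of this step lie? I start from the drawing: `C[BH-:9](C)[N+:6](c1ccc(F)cc1)=[CH2:5]>>C[B:9](C)[N:6](c1ccc(F)cc1)[CH3:5]`. As drawn, from left to right, this step is a hydride shift from boron to carbon in the Lewis adduct of a borane and an imine. The step starts from the Lewis adduct of the borane and the imine, and the B-N bond stays; the saddle point and the path are computed here for that adduct alone, in the gas phase.

I read the left side. B9 carries two methyl groups and H9, and it bears a formal minus charge. N6 carries the para-fluorophenyl ring and a formal plus charge. It is double-bonded to C5, a methylene end. Now the right side. B9 and N6 are neutral, and C5 is a methyl group on N6. So H9-C5 forms and B9-H9 breaks. C5-N6 drops to a single bond.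

Three questions are open. How close is H9 to C5 at the saddle point? How much of its bond to B9 is left? What is happening at N6? I take them in turn.

I go to the saddle point. The optimised structure has H9-C5 at 1.93 Å and B9-H9 at 1.26 Å at the transition state. I need the ends of the path for scale. Computed, they are a B9-H9 distance of 1.23 Å at the reactant end of the path and an H9-C5 distance of 1.10 Å at the product end of the path.

Next I want the progress of each bond. By bond order is meant the Wiberg bond order in the IAO basis, by charge the IAO charge, at B3LYP-D3(BJ)/def2-SVP. For the forming bond, H9-C5 has made 10% of its change in bond order at the transition state. For the breaking bond, B9-H9 has made 18% of its change in bond order. Now back to where the saddle point lies. On average the two forming and breaking bonds stand at 14% of their change in bond order, and the saddle point is early.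

What about N6? The same structure has a bond order of 1.53 for C5-N6 at the transition state and a bond order of 0.49 for B9-N6.

What charge does H9 carry on its way? The calculation places a charge of -0.07 e on H9 at the reactant end of the path, then a charge of 0.00 e on H9 at the transition state. I check boron the same way: a charge of -0.01 e on B9 at the reactant end of the path, then a charge of 0.09 e on B9 at the transition state.

Which motion carries the molecule across the saddle? The calculation finds a single imaginary frequency of 340i cm-1. Of the stretching of the two forming and breaking bonds in the imaginary mode, H9-C5 makes up 98%.

That leaves the energy. What follows is free energy (low modes after Grimme, 1 M) at PBE0-D3(BJ)/def2-TZVP on geometries from B3LYP-D3(BJ)/def2-SVP in the gas phase, with each barrier counted from the reactant at its lowest located minimum, wherever nothing else is named. How high is the climb? The calculation gives a barrier that comes to 22.3 kcal/mol above the reactant at its lowest located minimum, in free energy (low modes after Grimme, 1 M) at PBE0-D3(BJ)/def2-TZVP//B3LYP-D3(BJ)/def2-SVP in the gas phase. Where does the step end? It ends with a reaction energy that comes to -37.8 kcal/mol between the reactant and the product, each at its lowest located minimum, in free energy (low modes after Grimme, 1 M) at PBE0-D3(BJ)/def2-TZVP//B3LYP-D3(BJ)/def2-SVP in the gas phase.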